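`COC(=O)C[C:5]#[N+:4][S-:7].C[CH:2]=[CH2:8]`

Both partners carry their substituents on or next to the reacting atoms. In the first molecule, C5 is triply bonded to N4, and N4 is bonded to the terminal sulfur S7, with a formal plus charge on N4 and a formal minus charge on S7. C5 also bears a methylene group, and that methylene group links it to a methyl ester. The second molecule is a small alkene: C2 carries a methyl group and a hydrogen, and C8 is a bare methylene end. The step as drawn reads `COC(=O)C[C:5]#[N+:4][S-:7].C[CH:2]=[CH2:8]>>COC(=O)C[C:5]1=[N:4][S:7][C@H:2](C)[CH2:8]1`. As drawn, from left to right, this step is a 1,3-dipolar cycloaddition of a nitrile sulfide to an alkene.

Across the arrow, the drawing calls for two new bonds. C5-C8 forms, joining the carbon that bears the ester side chain to the methylene end of the alkene. S7-C2 forms, joining the sulfur to the carbon that bears the methyl group. C5, N4 and S7 make up a chain of three atoms, and the ring closes across its two ends. C8-C2 drops to a single bond, and C5-N4 goes from triple to double as drawn. The right-hand side carries no formal charges. The molecule on the right holds a five-membered ring, with the ester side chain and the methyl group as its two substituents.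

The drawing fixes which atoms end up joined; the heights along the path belong to the calculation. What follows is electronic energy at B3LYP-D3(BJ)/def2-SVP in the gas phase wherever nothing else is named, with each barrier counted from the complex of the two partners. In this discussion, the bond orders are of Wiberg's kind, in the IAO basis.

Where does the transition state lie? The transition state lies at 32% of the stretch of the path in which the bonds change. Judged by how far the bond changes have come, the transition state is early. For the atoms at that point, take C5-C8 and S7-C2: at 32% of the stretch of the path in which the bonds change the electronic energy at B3LYP-D3(BJ)/def2-SVP in the gas phase is 12.7 kcal/mol above the complex of the two partners, with C5-C8 at 2.22 Å (bond order 0.28), S7-C2 at 2.86 Å (0.22). How high is the barrier? The climb comes out as a 12.7 kcal/mol barrier in electronic energy above the complex of the two partners at B3LYP-D3(BJ)/def2-SVP in the gas phase, with a 15.2 kcal/mol barrier in electronic energy above the complex of the two partners at ωB97M-V/def2-TZVP//B3LYP-D3(BJ)/def2-SVP in the gas phase standing beside it. The path has a single stage.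

Now C5-C8 and S7-C2 once more: at 96% of the stretch of the path in which the bonds change the electronic energy at B3LYP-D3(BJ)/def2-SVP in the gas phase is 27.1 kcal/mol below the complex of the two partners, with C5-C8 at 1.54 Å (bond order 0.97), S7-C2 at 2.16 Å (0.85). At 96% of that stretch the path is not yet at its end: the energy there lies 11.3 kcal/mol above the minimum at the product end of the path. The step as a whole carries a -38.4 kcal/mol reaction energy in electronic energy between the minima at the two ends of the path at B3LYP-D3(BJ)/def2-SVP in the gas phase. On the same geometries the more reliable ωB97M-V/def2-TZVP gives this step a reaction energy of -47.8 kcal/mol.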